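The forecaster's first thought on seeing `C#[C:1][CH2:9][CH2:7][OH:5]` was that the framework would have to distort badly. It reasoned that the hydroxyl hydrogen would have to reach a carbon of a linear alkyne unit. The forecaster argued that this carbon would be a poor acceptor of hydrogen while its bond to the methylene carbon remained. It reasoned further that a second hydrogen shift would come on top of the first. The forecaster thought that neither the alkyne group nor the nascent carbonyl group would give any help, and it expected a very high barrier on those grounds. For the carbon-carbon bond that breaks, the forecaster expected a stretch beyond an ordinary single bond at the transition state. For the new bond of the methylene carbon to hydrogen, it guessed a length between the reactant and product values. The forecaster judged that the structure would be a balanced one, and its guess for the transition state was central.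

What can be read off the drawing itself? The reaction is `C#[C:1][CH2:9][CH2:7][OH:5]>>C#[CH:1].[CH3:9][CH:7]=[O:5]`. C9-H7 forms and C1-H5 forms. C7-H7 breaks, O5-H5 breaks and C9-C1 breaks. O5-C7 rises to a double bond. The products are `C#C` and `CC=O`. At the transition state the reacting atoms form a ring of six atoms.

The saddle point and the energies at ωB97X-D3/def2-TZVP are those of the data set of Grambow, Pattanaik and Green: electronic energies with zero-point energy in the gas phase, each side as the set optimised it, the molecules of a side together as one complex. The set checked that the motion of the imaginary mode fits the bonds that change and reports no path followed down from the saddle point. Bond orders (Wiberg, IAO basis) and IAO charges are ours, at B3LYP-D3(BJ)/def2-SVP on the set's geometries, as is any energy named at that level.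

What must be known about the carbon skeleton? The optimised reactant has C9-C1 at 1.46 Å in the reactant. The saddle point shows C9-C1 at 2.01 Å at the transition state. On this distance: the forecast of 2.15 Å for C9-C1 is 0.14 Å longer than the calculated value and counts as a hit.

Where does H7 stand between its two carbons? At the saddle point the calculation finds C7-H7 at 1.19 Å and C9-H7 at 1.70 Å. The forecast of 1.40 Å for C9-H7 is 0.30 Å shorter than the calculated value.

And the other hydrogen, H5? The same structure has O5-H5 at 1.68 Å and C1-H5 at 1.14 Å.

A length says nothing by itself about how much bonding remains, and the bond orders answer that question. For the H5 pair: O5-H5 has made 85% of its change in bond order, and C1-H5 has made 83% of its change in bond order. For the skeleton, C9-C1 has made 65% of its change in bond order. For the H7 pair: C7-H7 has made 30% of its change in bond order, and C9-H7 has made 20% of its change in bond order. The carbonyl bond appears as O5-C7 with a bond order of 1.31. The shares can be averaged: on average the several forming and breaking bonds stand at 56% of their change in bond order. As to the look of the saddle point, the blind forecast that the transition state would be central holds: this is a central transition state.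

How do the two sides compare in energy? The computed balance is a reaction energy that comes to 8.2 kcal/mol. For the way back there is an 80.9 kcal/mol reverse barrier above the products' complex. How high is the forward climb? The calculation gives a barrier above the reactant that comes to 89.1 kcal/mol. Against that figure, the blind forecast of 80.0 kcal/mol for the barrier lies 9.1 kcal/mol under the calculated value.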